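The bonds to be made and broken can be read off the drawn step `C[O:7][C@@:3](C)(O)/[N:1]=[CH:4]\O>>C[O:7][C@@H:4](O)/[N:1]=[C:3](\C)O`: C4-O7 has to be made and C3-O7 has to be broken. What is called its class here: steps of two public data sets, computed anew, whose bonds form, break and change in order between the same elements and in the same pattern as this one's.

Start with the reactant as drawn. It is one open chain with no ring, and it carries no formal charge. C3 is a saturated carbon with four different groups on it: a methyl group, a hydroxyl group, the methoxy oxygen O7 and the nitrogen N1. That makes C3 the one stereocentre drawn in this molecule. N1 bears no hydrogen. It is joined to C3 by a single bond and to C4 by a double bond, and that double bond has its geometry drawn. C4 carries one hydrogen and one hydroxyl group. O7 carries its methyl group, which stays on it throughout.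

C3 and C4 are separated by the single atom N1, so the methoxy group has to cross from one carbon to the other over that nitrogen. One molecule goes in and one comes out, and the two are isomers. C3-O7 is lost and C4-O7 is the new bond. In the same step C4-N1 drops to a single bond and C3-N1 rises to a double bond. At the saddle point the reacting atoms C3, N1, C4 and O7 form a ring of four atoms.

In the product C4 is the stereocentre, now bearing the methoxy group beside its hydrogen and hydroxyl group, and C3 is the doubly bonded carbon, left with its methyl and hydroxyl groups.

Both barriers are electronic energies in the gas phase, counted from the minimum at the reactant end of the path, on geometries from B3LYP-D3(BJ)/def2-SVP. 54.6 kcal/mol at M06-2X/def2-TZVP, 50.8 kcal/mol at ωB97M-V/def2-TZVP: this step's barrier moves by -3.8 kcal/mol between the two. Of its class 72 steps are computed alike: for them that move has a median of -3.7 kcal/mol, and eight of ten lie between -4.5 kcal/mol and -2.5 kcal/mol: this step lies inside that span. Add the class's median to a barrier at M06-2X/def2-TZVP: in eight of ten or more of these steps the sum lay within 1.2 kcal/mol of the barrier at ωB97M-V/def2-TZVP; on a next step of the class allow for as much. For this step the sum is 50.9 kcal/mol and the barrier at ωB97M-V/def2-TZVP 50.8 kcal/mol: 0.1 kcal/mol apart, within the allowance; taken as it is, the barrier at M06-2X/def2-TZVP misses that at ωB97M-V/def2-TZVP by 3.8 kcal/mol; this step is one of the 72 steps counted.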